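What is drawn in this step, and which bonds does it change?

Begin with the groups at the reacting atoms in the drawing: `CC[CH:1]=[N+:5]=[N-:3].C[C:9]#[C:6]CC#N>>CC[C@H:1]1[N:5]=[N:3][C:9](C)=[C:6]1CC#N`. The step drawn here, read from left to right, is a 1,3-dipolar cycloaddition of a diazo compound to an alkyne.

On the left stand two molecules. In the diazo compound `CC[CH:1]=[N+:5]=[N-:3]`, C1 carries an ethyl group and one hydrogen and is double-bonded to N5, which bears the formal positive charge; the formal negative charge lies on the terminal N3. The alkyne `C[C:9]#[C:6]CC#N` has its triple bond between C6 and C9: C9 carries a methyl group, and C6 carries a methylene group that ends in the cyano group. On the right stands one molecule, `CC[C@H:1]1[N:5]=[N:3][C:9](C)=[C:6]1CC#N`, a five-membered ring of C1, N5, N3, C9 and C6 that bears no formal charges. Two bonds are new there: C1-C6 forms between the carbon end of the diazo compound and the alkyne carbon with the methylene group, and N3-C9 forms between the terminal nitrogen and the alkyne carbon with the methyl group. No bond is lost outright. C1-N5 drops to a single bond, and C6-C9, triple on the left, is a double bond in the ring. C1 holds four different partners, its ethyl group, its hydrogen, N5 and C6, and it is drawn as a stereocentre with one definite configuration.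

One set of geometries, optimised at B3LYP-D3(BJ)/def2-SVP, serves both levels; each reaction energy is taken between the separate, relaxed molecules of the two sides; the comparison is of electronic energies in the gas phase. This step's reaction energy is -54.9 kcal/mol at M06-2X/def2-TZVP and -60.3 kcal/mol at ωB97M-V/def2-TZVP, a shift of -5.4 kcal/mol. Among the 479 steps counted for this class, the same change of level shifts the reaction energy by -5.3 kcal/mol in the median, by -6.2 kcal/mol to -4.4 kcal/mol in eight of ten; this step, one of those counted, lies inside that span. For a further step in this class, the estimate of the reaction energy at ωB97M-V/def2-TZVP is the value at M06-2X/def2-TZVP less 5.3 kcal/mol, allowing 0.9 kcal/mol, as far as that span reaches from the median; the margin tells how well the one level can stand in for the other in this class, not how accurate either is. For this step the rule yields -54.9 kcal/mol less 5.3 kcal/mol, that is -60.2 kcal/mol; the calculation at ωB97M-V/def2-TZVP has -60.3 kcal/mol; the difference, 0.1 kcal/mol, is inside the margin.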